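Notes for later. In `CC[C:7](C)=[N+:4]=[N-:1]`, C7 carries a methyl group and an ethyl group and is double-bonded to N4, with N1 at the end of the chain. In `c1coc([C:5]#[CH:3])n1`, C3 is the alkyne end and bears hydrogen, while C5 carries the oxazole ring, attached through the ring carbon that sits between oxygen and nitrogen. The whole step as drawn: `CC[C:7](C)=[N+:4]=[N-:1].c1coc([C:5]#[CH:3])n1>>CC[C@:7]1(C)[N:4]=[N:1][C:5](c2ncco2)=[CH:3]1`.

The step drawn here, read from left to right, is a 1,3-dipolar cycloaddition of a diazo compound to an alkyne.

Two bonds form, C7-C3 and N1-C5. C7-N4 drops to a single bond. C3-C5 is drawn triple on the left and double on the right. In the drawn product, C7 is a ring carbon that keeps its methyl and ethyl groups, and C5 keeps the oxazole ring. At the saddle point the reacting atoms form a ring of five atoms.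

The saddle point and the minima on both sides were optimised at B3LYP-D3(BJ)/def2-SVP, and every other level in these notes is a single point on those geometries. So, two questions to keep in view. How high is the barrier for this step, and what is its reaction energy? And how far does each number differ from level to level?

The level is B3LYP-D3(BJ)/def2-SVP in the gas phase, the energies are given in electronic energy and a barrier is counted from the separated molecules, unless something else is named. The calculation gives a 5.3 kcal/mol barrier at B3LYP-D3(BJ)/def2-SVP in the gas phase, in electronic energy, above the separated molecules. For the step as a whole it has a -59.3 kcal/mol reaction energy at B3LYP-D3(BJ)/def2-SVP in the gas phase, in electronic energy, between the separate, relaxed molecules of the two sides.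

What share of that barrier belongs to the dispersion term? At B3LYP-D3(BJ)/def2-SVP, in electronic energy, the D3(BJ) dispersion term lowers the barrier, counted from the separated molecules, by 7.1 kcal/mol.

Now the levels in turn, starting with the two that have no dispersion term. Next comes a 12.4 kcal/mol barrier at B3LYP/def2-SVP//B3LYP-D3(BJ)/def2-SVP in the gas phase, in electronic energy, above the separated molecules. The step as a whole stands at a -52.1 kcal/mol reaction energy at B3LYP/def2-SVP//B3LYP-D3(BJ)/def2-SVP in the gas phase, in electronic energy, between the separate, relaxed molecules of the two sides.

Then a change of basis set. Here the barrier entry is an 11.3 kcal/mol barrier at B3LYP/6-31G(d)//B3LYP-D3(BJ)/def2-SVP in the gas phase, in electronic energy, above the separated molecules, and the step comes to a -55.5 kcal/mol reaction energy at B3LYP/6-31G(d)//B3LYP-D3(BJ)/def2-SVP in the gas phase, in electronic energy, between the separate, relaxed molecules of the two sides. Set against B3LYP-D3(BJ)/def2-SVP, B3LYP/6-31G(d)//B3LYP-D3(BJ)/def2-SVP raises the barrier, counted from the separated molecules, by 6.0 kcal/mol; both barriers are in electronic energy in the gas phase.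

Two other functionals remain, each with its own single point. The first of them returns a 10.3 kcal/mol barrier at ωB97X-D/def2-TZVP//B3LYP-D3(BJ)/def2-SVP in the gas phase, in electronic energy, above the separated molecules. Its entry for the whole step is a -61.2 kcal/mol reaction energy at ωB97X-D/def2-TZVP//B3LYP-D3(BJ)/def2-SVP in the gas phase, in electronic energy, between the separate, relaxed molecules of the two sides. Set against B3LYP-D3(BJ)/def2-SVP, ωB97X-D/def2-TZVP//B3LYP-D3(BJ)/def2-SVP raises the barrier, counted from the separated molecules, by 5.0 kcal/mol; both barriers are in electronic energy in the gas phase.

The final level returns an 8.5 kcal/mol barrier at ωB97M-V/def2-TZVP//B3LYP-D3(BJ)/def2-SVP in the gas phase, in electronic energy, above the separated molecules. For the whole step it has a -63.3 kcal/mol reaction energy at ωB97M-V/def2-TZVP//B3LYP-D3(BJ)/def2-SVP in the gas phase, in electronic energy, between the separate, relaxed molecules of the two sides. Set against B3LYP-D3(BJ)/def2-SVP, ωB97M-V/def2-TZVP//B3LYP-D3(BJ)/def2-SVP raises the barrier, counted from the separated molecules, by 3.2 kcal/mol; both barriers are in electronic energy in the gas phase.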